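Start with the two partners as drawn. In `CC(=O)[CH:5]=[N+:3]=[N-:8]` the carbon C5 carries one hydrogen and an acetyl group, and it is bonded to N3, with N8 at the end of the chain; N3 has the formal plus charge and N8 the formal minus. In `COC[C:1]#[C:4]C` the alkyne carbon C1 bears the methoxymethyl group and C4 bears a methyl group.

The whole step: `CC(=O)[CH:5]=[N+:3]=[N-:8].COC[C:1]#[C:4]C>>COC[C:1]1=[C:4](C)[N:8]=[N:3][C@@H:5]1C(C)=O`.

As drawn, from left to right, this step is a 1,3-dipolar cycloaddition of a diazo compound to an alkyne.

Reading the two sides against each other, two new bonds form, C5-C1 and N8-C4, and a five-membered ring closes, made of C1, C4, N8, N3 and C5. Keep the labels straight: C1 is the carbon with the methoxymethyl group, so that is the one bonded to C5 in the product. C5-N3 drops to a single bond. C1-C4 is a triple bond on the left and a double bond on the right. Both formal charges are gone in the product, and C5 still holds its hydrogen and the acetyl group.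

The saddle point and the minima on both sides were optimised at B3LYP-D3(BJ)/def2-SVP in the gas phase. At that saddle point the reacting atoms form a ring of five atoms, and the carbonyl group on C5 is s-trans: its oxygen lies on the side of its bond to C5 away from the double bond C5-N3. Three other levels come in as single points on those structures.

Open questions for my notes. How far does the barrier shift at each of these three levels, and which way? How high is the barrier at each one? What is the reaction energy at each?

Unless something else is named, barriers are counted from the separated molecules and given in electronic energy, in the gas phase, at B3LYP-D3(BJ)/def2-SVP.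

Shifts come first, one level at a time. For the first of the three, in electronic energy in the gas phase, the change from B3LYP-D3(BJ)/def2-SVP to M06-2X/6-311+G(d,p)//B3LYP-D3(BJ)/def2-SVP raises the barrier, counted from the separated molecules, by 4.0 kcal/mol. Next on my list, in electronic energy in the gas phase, the change from B3LYP-D3(BJ)/def2-SVP to PBE0-D3(BJ)/def2-TZVP//B3LYP-D3(BJ)/def2-SVP raises the barrier, counted from the separated molecules, by 2.3 kcal/mol. And for the last one, in electronic energy in the gas phase, the change from B3LYP-D3(BJ)/def2-SVP to ωB97X-D/6-311+G(d,p)//B3LYP-D3(BJ)/def2-SVP raises the barrier, counted from the separated molecules, by 4.6 kcal/mol.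

Now the barriers themselves, with the level of the optimisation in front. Keeping the structures of the saddle point and of the minima on both sides as B3LYP-D3(BJ)/def2-SVP gave them, the barrier in electronic energy above the separated molecules in the gas phase is 14.7 kcal/mol at B3LYP-D3(BJ)/def2-SVP, 18.7 kcal/mol at M06-2X/6-311+G(d,p), 17.0 kcal/mol at PBE0-D3(BJ)/def2-TZVP and 19.3 kcal/mol at ωB97X-D/6-311+G(d,p).

Next, the energy between the two sides of the step, with the levels in the same order. At the head of my list stands a reaction energy of -48.2 kcal/mol in electronic energy between the separate, relaxed molecules of the two sides at B3LYP-D3(BJ)/def2-SVP in the gas phase. Then comes a reaction energy of -47.6 kcal/mol in electronic energy between the separate, relaxed molecules of the two sides at M06-2X/6-311+G(d,p)//B3LYP-D3(BJ)/def2-SVP in the gas phase. Third on the list is a reaction energy of -51.1 kcal/mol in electronic energy between the separate, relaxed molecules of the two sides at PBE0-D3(BJ)/def2-TZVP//B3LYP-D3(BJ)/def2-SVP in the gas phase. The list closes with a reaction energy of -50.6 kcal/mol in electronic energy between the separate, relaxed molecules of the two sides at ωB97X-D/6-311+G(d,p)//B3LYP-D3(BJ)/def2-SVP in the gas phase.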